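Two bonds have to be made in `CC[C:6]#[N+:3][N-:8]C.CS[C:1]#[C:5]C>>CC[c:6]1[n:3][n:8](C)[c:1](SC)[c:5]1C`: C6-C5 and N8-C1, and no bond is drawn as broken. As drawn, from left to right, this step is a 1,3-dipolar cycloaddition of a nitrile imine to an alkyne. In the nitrile imine `CC[C:6]#[N+:3][N-:8]C`, C6 carries an ethyl group and a triple bond to N3, N3 bears the positive formal charge, and N8, joined to N3, bears the negative formal charge and a methyl group. The alkyne `CS[C:1]#[C:5]C` has a triple bond between C1 and C5; C1 carries the methylthio group and C5 a methyl group. C6 and N8 are the two ends of the three-atom unit, C1 and C5 the two ends of the triple bond, and the drawing pairs C6 with C5 and N8 with C1. The product `CC[c:6]1[n:3][n:8](C)[c:1](SC)[c:5]1C` contains a five-membered ring. Going round that ring, the atoms are C6, N3, N8, C1 and C5, so the two reactants end up joined at both ends. N8 keeps its methyl group, C1 its methylthio group, C5 its methyl group and C6 its ethyl group. The triple bonds C6-N3 and C5-C1 of the reactants are ring bonds in the product, and N3-N8 is a ring bond too.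

Along the path, the atoms to watch are C6 and C5, N8 and C1. By bond order is meant the Wiberg bond order in the IAO basis, by charge the IAO charge. What follows is electronic energy at B3LYP-D3(BJ)/def2-SVP in the gas phase, with each barrier counted from the complex of the two partners, wherever nothing else is named. The two pairs give their lengths at a point near the start of the stretch. Once 2% of the stretch of the path in which the bonds change lies behind, the electronic energy at B3LYP-D3(BJ)/def2-SVP in the gas phase has come to 6.4 kcal/mol above the complex of the two partners; C6-C5 measures 2.56 Å (bond order 0.08), N8-C1 measures 2.68 Å (0.07). How high is the barrier on this path? The climb comes out as a barrier that comes to 8.7 kcal/mol above the complex of the two partners, in electronic energy at B3LYP-D3(BJ)/def2-SVP in the gas phase. Beside it stands a barrier that comes to 10.9 kcal/mol above the complex of the two partners, in electronic energy at ωB97M-V/def2-TZVP//B3LYP-D3(BJ)/def2-SVP in the gas phase. Where does the transition state lie? 19% of the stretch of the path in which the bonds change lies before the transition state. How far have the bond changes come at that point? Judged by how far the bond changes have come at the transition state, 16% on average (under 40% early, over 60% late), the transition state is early; the per cent of the stretch says where it lies on the way, which is another measure. The path runs in one stage. The bonds to look at next are again C6-C5 and N8-C1. Once 74% of the stretch of the path in which the bonds change lies behind, the electronic energy at B3LYP-D3(BJ)/def2-SVP in the gas phase has come to 46.7 kcal/mol below the complex of the two partners; C6-C5 measures 1.55 Å (bond order 1.05), N8-C1 measures 1.79 Å (0.88). At 74% of that stretch the path is not yet at its end: the energy there lies 58.5 kcal/mol above the minimum at the product end of the path. The calculation gives a reaction energy that comes to -105.2 kcal/mol between the minima at the two ends of the path, in electronic energy at B3LYP-D3(BJ)/def2-SVP in the gas phase.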